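`O=[S:7](c1ccco1)c1ccco1.C[C:5](=[O:8])[O:6][OH:9]`

I start at the sulfur, as drawn. S7 carries two furan rings, each joined through the ring carbon next to the ring oxygen, and it carries the sulfoxide oxygen as well. On the other partner, C5 carries a methyl group, a doubly bonded O8 and a singly bonded O6. O6 is joined to O9, and O9 carries H9, so C5 stands right next to the oxygen-oxygen link.

The reaction as drawn is `O=[S:7](c1ccco1)c1ccco1.C[C:5](=[O:8])[O:6][OH:9]>>O=[S:7](c1ccco1)(c1ccco1)=[O:9].C[C:5]([OH:8])=[O:6]`. The step drawn here, read from left to right, is an oxidation of a sulfoxide to a sulfone by a peracid.

Compare the two sides of the drawing. O9 ends up on S7, and H9 ends up on O8. So S7-O9 forms, H9-O8 forms, O9-H9 breaks and O9-O6 breaks: two bonds form and two break. On the acid side, C5-O8 drops to a single bond and O6-C5 rises to a double bond. The two furan rings are drawn the same on both sides, and so is the methyl group on C5. What I want from the calculation is how high the path goes, where its top lies, and in what order these bonds move.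

Energies are given in electronic energy at B3LYP-D3(BJ)/def2-SVP in the gas phase, unless something else is named, and a barrier is counted from the complex of the two partners. The bond orders are of Wiberg's kind, in the IAO basis.

The atom to watch is O9, which has to give up H9 and O6 and take on S7. 4% into the stretch of the path in which the bonds change, the electronic energy at B3LYP-D3(BJ)/def2-SVP in the gas phase stands at 9.2 kcal/mol above the complex of the two partners; S7-O9 is 2.41 Å long (bond order 0.08), H9-O8 is 1.72 Å long (0.11), O9-H9 is 1.00 Å long (0.74), O9-O6 is 1.46 Å long (0.91).

How high is the top of the path? The calculation gives a barrier of 16.5 kcal/mol in electronic energy above the complex of the two partners at B3LYP-D3(BJ)/def2-SVP in the gas phase. Beside that stands a barrier of 26.5 kcal/mol in electronic energy above the complex of the two partners at ωB97M-V/def2-TZVP//B3LYP-D3(BJ)/def2-SVP in the gas phase.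

Where on the way does the transition state lie? The transition state comes at 41% of the stretch of the path in which the bonds change. By bond order, how far have the four bonds come there? The four forming and breaking bonds have made 25% of their change in bond order at the transition state, on average: by that measure (under 40% early, over 60% late) it is early; where it lies on the way, in per cent of the stretch, is another measure. Which has come further at that point, S7-O9 or O9-O6? At the transition state, S7-O9 is less advanced than O9-O6. And how do H9-O8 and O9-H9 stand there? H9-O8 and O9-H9 are about equally far along at the transition state.

Do the bonds change together or one after the other? Along the path S7-O9 lags behind O9-O6, and along the path O9-O6 changes before H9-O8. Along the path H9-O8 and O9-H9 change together. Along the path the bonds change in one stage.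

Take O9-O6: O9-O6 reaches half of its change at 43% of the stretch of the path in which the bonds change. Take S7-O9: S7-O9 reaches half of its change at 60% of that stretch.

Now follow H9 from O9 over to O8, and look again at S7-O9. 98% into the stretch of the path in which the bonds change, the electronic energy at B3LYP-D3(BJ)/def2-SVP in the gas phase stands at 28.0 kcal/mol below the complex of the two partners; S7-O9 is 1.61 Å long (bond order 1.00), H9-O8 is 1.01 Å long (0.69), O9-H9 is 1.61 Å long (0.15), O9-O6 is 2.29 Å long (0.03).

At 98% of that stretch the path is not yet at its end: the energy there lies 31.5 kcal/mol above the minimum at the product end of the path. The step has a -59.5 kcal/mol reaction energy in electronic energy between the minima at the two ends of the path at B3LYP-D3(BJ)/def2-SVP in the gas phase. Oxidised sulfur needs a larger basis than def2-SVP. On the same geometries the more reliable ωB97M-V/def2-TZVP gives this step a reaction energy of -73.7 kcal/mol.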